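`COC(=O)OC[C@:5]1([F:1])[N:4]=[N:3]1`

Reading the drawing for later: C5 is the ring carbon, and it bears fluorine F1 and a methylene group, which is joined through an oxygen to a methyl carbonate group. Neither N3 nor N4 carries a hydrogen or any other group; each is bonded only to C5 and to the other nitrogen. Labelled reaction: `COC(=O)OC[C@:5]1([F:1])[N:4]=[N:3]1>>COC(=O)OC[C:5][F:1].[N:4]#[N:3]`. The step drawn here, read from left to right, is a loss of dinitrogen from a diazirine to a carbene. The left side is one molecule, `COC(=O)OC[C:5]1([F:1])[N:4]=[N:3]1`, with a three-membered ring of one carbon and two nitrogens and a double bond between those nitrogens. The right side is two molecules. One is `COC(=O)OC[C:5][F:1]`, the carbene, with C5 as its carbene centre, drawn with no hydrogen on it. The other is `[N:4]#[N:3]`, dinitrogen, built from N3 and N4. Two bonds break: C5-N4 and C5-N3. No pair of atoms that stands apart on the left side is joined on the right, which leaves the new connections an empty list. N4-N3 rises to a triple bond in the small product molecule. The ring is gone on the product side, and C5 has two bonded neighbours where the reactant has four. Energies, geometries and harmonic frequencies alike come from B3LYP-D3(BJ)/def2-SVP, gas phase; the two reaction energies told here are taken between the separate, relaxed molecules of the two sides, as the product side's energy less the reactant side's; in this class one molecule becomes two; 298.15 K, every species an ideal gas at 1 atm. This step's reaction energy: 11.8 kcal/mol in electronic energy, -2.4 kcal/mol in free energy; the correction is -14.2 kcal/mol. The entropy term alone comes to -11.2 kcal/mol: two molecules move and turn freely where one did, and what was vibration is now free motion; the remaining -3.0 kcal/mol of the correction comes from zero-point energy and thermal enthalpy. Taking every class together, over 8,144 computed steps in which one molecule becomes two, none larger than 24 non-hydrogen atoms, the median of the corrections is -15.1 kcal/mol and four in five fall between -17.1 kcal/mol and -13.3 kcal/mol; for a step whose class is not counted, that gives: electronic reaction energy less 15.1 kcal/mol, margin 2.0 kcal/mol. That margin comes from the steps counted, most of which lose a small molecule, and does not hold for every class: many steps that split a molecule take off about 18 kcal/mol. In this class by itself 107 steps are counted: a median correction of -14.3 kcal/mol, with four in five from -14.8 kcal/mol to -12.9 kcal/mol; this step's own correction lies inside that range. On a further step of the class the estimate of the reaction energy in free energy is its electronic reaction energy less 14.3 kcal/mol, give or take 1.4 kcal/mol, that range's farthest reach from its median; neither margin says how accurate a reaction energy is at this level: each measures the spread of the correction. This step by the coarser rule: -3.3 kcal/mol, against -2.4 kcal/mol from the calculation, a gap of 0.9 kcal/mol, inside that rule's margin of 2.0 kcal/mol. By the class's rule the estimate is 11.8 kcal/mol less 14.3 kcal/mol, or -2.5 kcal/mol: a gap of 0.1 kcal/mol to the computed -2.4 kcal/mol, inside that rule's margin of 1.4 kcal/mol; of the two the class's rule lands nearer. B3LYP-D3(BJ)/def2-SVP puts this step's electronic reaction energy too high: on the same geometries ωB97M-V/def2-TZVP gives +5.4 kcal/mol.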